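The aryl azide `FC(F)(F)c1cccc([N:8]=[N+:1]=[N-:2])c1` carries its ring on N8, and that ring bears a trifluoromethyl group meta to the azide chain. N8 is bonded to the aryl carbon and to the central nitrogen N1, while N2 stands at the open end of the chain with no substituent on it. The partner is `C[C:4]#[C:7]Br`, in which C4 and C7 are joined by a triple bond. C4 bears a methyl group and C7 bears a bromine, and neither alkyne carbon has a hydrogen. Each end of the azide chain can reach either alkyne carbon, so two orientations are open from the same pair of molecules.

On the bromo-bearing carbon at terminal nitrogen path, N8-C4 forms and N2-C7 forms, as in `FC(F)(F)c1cccc([N:8]=[N+:1]=[N-:2])c1.C[C:4]#[C:7]Br>>C[c:4]1[n:8](-c2cccc(C(F)(F)F)c2)[n:1][n:2][c:7]1Br`. The product is `C[c:4]1[c:7](Br)[n:2][n:1][n:8]1-c1cccc(C(F)(F)F)c1`, with the methyl-bearing carbon attached to the aryl-bearing nitrogen. On the bromo-bearing carbon at substituted nitrogen path, N8-C7 forms and N2-C4 forms, as in `FC(F)(F)c1cccc([N:8]=[N+:1]=[N-:2])c1.C[C:4]#[C:7]Br>>C[c:4]1[n:2][n:1][n:8](-c2cccc(C(F)(F)F)c2)[c:7]1Br`. The product is `Cc1nnn(-c2cccc(C(F)(F)F)c2)c1Br`, with the bromine-bearing carbon attached to the aryl-bearing nitrogen. Each product holds a five-membered ring of three nitrogens and two carbons. The question posed by the structures is how high the barrier stands in each orientation.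

The forecaster mistook N2 for the nucleophilic end of the azide and N8 for the electrophilic end, when in an azide the substituted nitrogen is the nucleophilic end and the terminal nitrogen the electrophilic one. It reasoned that the orientation would be set by which alkyne carbon was the more electron-poor. The forecaster thought that bromine would donate a lone pair into the triple bond and pile density onto C4. It thought that C7 would stay the relatively electrophilic site. The forecaster judged that the halogen effect should outweigh the push of the methyl group. On that mistaken view of the azide, the trifluoromethyl group was expected to sharpen the same match at N8. The forecaster judged that a methyl group beside the aryl ring would be about as demanding as a bromine. The forecaster expected that the bromo-bearing carbon at terminal nitrogen path would have the lower barrier.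

Energies are given in electronic energy at ωB97M-V/def2-TZVP//B3LYP-D3(BJ)/def2-SVP in the gas phase, unless something else is named, and a barrier is counted from the separated molecules. On the two barriers, the blind forecast that the bromo-bearing carbon at terminal nitrogen path would have the lower barrier does not hold: the barrier in electronic energy above the separated molecules at ωB97M-V/def2-TZVP//B3LYP-D3(BJ)/def2-SVP in the gas phase on the bromo-bearing carbon at terminal nitrogen path, 21.2 kcal/mol, and that on the bromo-bearing carbon at substituted nitrogen path, 21.3 kcal/mol, are about the same. Expressed as a gap, the barrier in electronic energy above the separated molecules at ωB97M-V/def2-TZVP//B3LYP-D3(BJ)/def2-SVP in the gas phase of the bromo-bearing carbon at substituted nitrogen path and that of the bromo-bearing carbon at terminal nitrogen path lie 0.1 kcal/mol apart, which counts as about the same. On the choice between the two orientations, the bromo-bearing carbon at terminal nitrogen path and the bromo-bearing carbon at substituted nitrogen path lie too close to name a winner.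

What do the two saddle points look like? Bond orders are Wiberg bond orders in the IAO basis and charges are IAO charges, at B3LYP-D3(BJ)/def2-SVP. Taking their position on the way to the ring, the transition state is early in both paths. Each path makes two bonds. How far has each of them come? With the bromine-bearing carbon meeting the open end of the chain, N8-C4 has covered 19% of the way to its product bond order at the transition state of the bromo-bearing carbon at terminal nitrogen path, and N2-C7 has covered 23% of the way to its product bond order. Setting this pair against each other, N2-C7 and N8-C4 are about equally far along at the transition state of the bromo-bearing carbon at terminal nitrogen path. In the rival orientation, N8-C7 has covered 20% of the way to its product bond order at the transition state of the bromo-bearing carbon at substituted nitrogen path, and N2-C4 has covered 22% of the way to its product bond order. For that pair, at the transition state of the bromo-bearing carbon at substituted nitrogen path, N2-C4 and N8-C7 are about equally far along.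

The charges on the four ring-closing atoms give another view of the two saddle points. On the aryl-bearing nitrogen, the charge on N8 at the transition state of the bromo-bearing carbon at terminal nitrogen path, -0.20 e, and that at the transition state of the bromo-bearing carbon at substituted nitrogen path, -0.18 e, are about the same. At the open end of the chain, the charge on N2 at the transition state of the bromo-bearing carbon at terminal nitrogen path, -0.11 e, is more positive than that at the transition state of the bromo-bearing carbon at substituted nitrogen path, -0.14 e. The alkyne carbons carry 0.00 e on C4 at the transition state of the bromo-bearing carbon at terminal nitrogen path and -0.20 e on C7. In the rival orientation the same two carbons carry -0.03 e on C4 at the transition state of the bromo-bearing carbon at substituted nitrogen path and -0.19 e on C7. By these charges, the guess that density would pile onto C4 does not hold, since C7 is the more negative of the two at both saddle points.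

Past the saddle points lie the two ring products, which differ in where the methyl group and the bromine stand relative to the aryl-bearing nitrogen. The reaction energy in electronic energy between the separate, relaxed molecules of the two sides at ωB97M-V/def2-TZVP//B3LYP-D3(BJ)/def2-SVP in the gas phase on the bromo-bearing carbon at substituted nitrogen path, -72.0 kcal/mol, is higher than that on the bromo-bearing carbon at terminal nitrogen path, -74.0 kcal/mol. One last comparison concerns the barriers themselves: the barrier in electronic energy above the separated molecules at B3LYP-D3(BJ)/def2-SVP in the gas phase on the bromo-bearing carbon at terminal nitrogen path, 15.8 kcal/mol, and that on the bromo-bearing carbon at substituted nitrogen path, 15.3 kcal/mol, are about the same.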